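`O=c1o[cH:9][cH:7][cH:2][c:5]1Cl.Br[C:3]#[CH:6]>>O=C1O[C@H:9]2[CH:7]=[CH:2][C@:5]1(Cl)[CH:6]=[C:3]2Br`

`C[Si](C)(C)[c:5]1c(=O)o[cH:9][cH:7][cH:2]1.Br[C:3]#[CH:6]>>C[Si](C)(C)[C@@:5]12C(=O)O[C@@H:9]([CH:7]=[CH:2]1)[C:3](Br)=[CH:6]2`

Each of the two reactions drawn here, read from left to right, is a Diels-Alder reaction of a 2-pyrone with an alkyne.

Bromoacetylene is the partner in both the chloro member and the trimethylsilyl member, and the pyrone skeleton is the same in both. That skeleton is a six-membered ring holding one oxygen with a carbonyl carbon beside it. Its other four carbons form the chain C5, C2, C7, C9, with C5 bonded to the carbonyl carbon and C9 bonded to the ring oxygen. Bromoacetylene brings C6, which carries hydrogen, and C3, which carries bromine. Two bonds form in each reaction: C5-C6 and C9-C3. No bond breaks outright. C2-C7 rises to a double bond, C5-C2 and C7-C9 drop to single bonds, and C6-C3 drops from a triple to a double bond. The one change is the group on C5: chlorine in the chloro member, a trimethylsilyl group in the trimethylsilyl member. That group sits directly on an atom that gains a bond, and it stays there. Each product is a bridged bicyclic lactone. Its bridgeheads C5 and C9 are joined by the lactone bridge, by the C2-C7 alkene and by the C6-C3 alkene, with bromine on C3, next to C9.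

Either member's barrier starts from the separated molecules; which barrier is the lower is said only for gaps over 1.0 kcal/mol; one set of geometries, from B3LYP-D3(BJ)/def2-SVP, serves both levels; the barriers are given in electronic energy, in the gas phase.

The chloro member comes to a barrier of 17.3 kcal/mol at B3LYP-D3(BJ)/def2-SVP, the trimethylsilyl member to one of 18.5 kcal/mol: the chloro member has the lower barrier, by 1.2 kcal/mol.

The chloro member's barrier stands at 20.2 kcal/mol and the trimethylsilyl member's at 21.3 kcal/mol at B3LYP-D3(BJ)/def2-TZVP: the two lie 1.1 kcal/mol apart, and the chloro member has the lower barrier.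

Going from B3LYP-D3(BJ)/def2-SVP to B3LYP-D3(BJ)/def2-TZVP, the barrier of the chloro member moves by +2.9 kcal/mol, that of the trimethylsilyl member by +2.8 kcal/mol: the gap (the trimethylsilyl member's barrier less the chloro member's) goes from +1.2 kcal/mol to +1.1 kcal/mol and so moves by 0.1 kcal/mol.

With 533 pairs of 315 reactions of this class counted, the sizes of the moves have these medians: 3.7 kcal/mol for a barrier, 0.5 kcal/mol for a gap; for eight of ten gaps the move is 1.0 kcal/mol or less; counted over the 344 pairs whose gap is called at B3LYP-D3(BJ)/def2-SVP: the same order at B3LYP-D3(BJ)/def2-TZVP in 296, the other order in none, too close to call in 48; this pair is among those counted.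

With a further pair of the class in view, the gap at B3LYP-D3(BJ)/def2-SVP carries over to B3LYP-D3(BJ)/def2-TZVP as it is, within 1.0 kcal/mol in eight cases of ten; the barriers themselves move at least twice as far: 3.7 kcal/mol in the median against 0.5 kcal/mol; none of these numbers says how accurate either level is.

This pair's gap moves by 0.1 kcal/mol, within the allowance of 1.0 kcal/mol; the pair's order holds: the chloro member has the lower barrier at B3LYP-D3(BJ)/def2-SVP and at B3LYP-D3(BJ)/def2-TZVP.

How often such an estimate holds was counted on some computed cases of the class; for further cases it may hold less often.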